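Both members share one skeleton, a five-membered ring of four carbons and one oxygen. In the hydrogen member, `C[CH:7]1O[C:4](N)=[CH:1][C:3]1=[O:5]`, C7 bears a methyl group and the ring oxygen and is bonded to the ketone carbon C3. C4 bears the amino group and the same ring oxygen. C1 stands between C3 and C4. In the rearrangement, `C[CH:7]1O[C:4](N)=[CH:1][C:3]1=[O:5]>>C[CH:7]1O[C:4]1(N)[CH:1]=[C:3]=[O:5]`, C7-C3 breaks and C7-C4 forms. What comes out is a three-membered oxygen ring with a ketene side chain, `CC1OC1(N)C=C=O`.

The hydroxy member, `C[CH:7]1O[C:4](N)=[C:1](O)[C:3]1=[O:5]`, differs in the group on C1 alone. C1 itself is in neither of these two bonds, but it is joined to both C3 and C4.

The forecaster pictured C1 as a relay carbon that would become short of electrons on the way. It reasoned that a lone pair of the hydroxy group should steady this carbon. The forecaster thought that in the reactant the same donation would count for little beside that of the amino group. It expected the hydroxy group on the ketene end to be a mild disadvantage, and it assumed that the saddle point would come too soon for this to weigh. The forecaster therefore expected the hydroxy member to have the lower barrier, by a margin it also named.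

For all energies that come now, the level is ωB97M-V/def2-TZVP//B3LYP-D3(BJ)/def2-SVP in the gas phase and the energies are given in electronic energy, unless something else is named; a barrier is counted from the minimum at the reactant end of the path. On the order of the two members, the blind forecast that the hydroxy member would have the lower barrier does not hold: the barrier in electronic energy above the minimum at the reactant end of the path at ωB97M-V/def2-TZVP//B3LYP-D3(BJ)/def2-SVP in the gas phase for the hydrogen member, 76.4 kcal/mol, is lower than that for the hydroxy member, 80.3 kcal/mol. The blind forecast of 3.0 kcal/mol for the gap by which the hydroxy member would lie below the other, both barriers taken in electronic energy above the minimum at the reactant end of the path at ωB97M-V/def2-TZVP//B3LYP-D3(BJ)/def2-SVP in the gas phase, came out 6.9 kcal/mol too large. Stated from one member to the other, the barrier in electronic energy above the minimum at the reactant end of the path at ωB97M-V/def2-TZVP//B3LYP-D3(BJ)/def2-SVP in the gas phase of the hydroxy member lies 3.9 kcal/mol above that of the hydrogen member.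

The two saddle points can now be set side by side, each with its ring of four reacting atoms. For the position on the path, the calculation finds that the transition state is late in both members. That is later than the forecaster had assumed. The bond to C4 comes up next, C4 being a neighbour of the changed carbon: C7-C4 at the transition state of the hydrogen member, 1.83 Å, is longer than that bond at the transition state of the hydroxy member, 1.79 Å. For the bond to the other neighbour, C7-C3 at the transition state of the hydroxy member, 2.32 Å, is longer than that bond at the transition state of the hydrogen member, 2.28 Å.

Where the step ends is the next point: the reaction energy in electronic energy between the minima at the two ends of the path at ωB97M-V/def2-TZVP//B3LYP-D3(BJ)/def2-SVP in the gas phase for the hydrogen member, 44.3 kcal/mol, is lower than that for the hydroxy member, 52.1 kcal/mol.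

Charges remain, and for these the charges are IAO charges and the bond orders are of Wiberg's kind, in the IAO basis, at B3LYP-D3(BJ)/def2-SVP. On the migrating carbon, the charge on C7 at the transition state of the hydroxy member, -0.04 e, is more positive than that at the transition state of the hydrogen member, -0.07 e. At the amino-bearing carbon, the charge on C4 at the transition state of the hydroxy member, 0.36 e, is more negative than that at the transition state of the hydrogen member, 0.40 e. And the charge on the ketone carbon?

In this pair the lower barrier in electronic energy above the minimum at the reactant end of the path at ωB97M-V/def2-TZVP//B3LYP-D3(BJ)/def2-SVP in the gas phase goes with the more positive charge on C3 at the transition state.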